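Let us name the bonds that have to be made and broken in `COC(OC)[C:7]1=[CH:8][CH2:6][C:3]1=O>>COC(OC)[C:7]([CH:8]=[CH2:6])=[C:3]=O`. C3-C6 breaks, and the four-membered ring of the reactant opens. C3-C7 rises to a double bond, C8-C6 rises to a double bond, and C7-C8 drops to a single bond. We read the rest off the drawing: C3 keeps its oxygen and ends up with a double bond on each side, one to that oxygen and one to C7. C6 becomes a methylene end on C8, and C7 keeps the carbon with the two methoxy groups. The step drawn here, read from left to right, is an electrocyclic ring opening of a cyclobutenone to a vinylketene.

We want to know what this step costs, and how far that cost differs from level to level. The saddle point and the minima on both sides were optimised at B3LYP-D3(BJ)/def2-SVP, and each other level we use is a single point on those structures. Three questions go on the board. How high is the barrier at the level of the geometry? What do the other two levels give for this one saddle point? And how do the two sides of the step compare?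

Unless something else is named, an energy here is an electronic energy at B3LYP-D3(BJ)/def2-SVP in the gas phase, and a barrier is counted from the reactant at its lowest located minimum. For the step on the board, the calculation gives a barrier of 25.3 kcal/mol in electronic energy above the reactant at its lowest located minimum at B3LYP-D3(BJ)/def2-SVP in the gas phase. Now the single points, one name after the other. First in line stands a barrier of 26.2 kcal/mol in electronic energy above the reactant at its lowest located minimum at B3LYP/def2-SVP//B3LYP-D3(BJ)/def2-SVP in the gas phase. Next to it we write a barrier of 27.8 kcal/mol in electronic energy above the reactant at its lowest located minimum at ωB97M-V/def2-TZVP//B3LYP-D3(BJ)/def2-SVP in the gas phase.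

Now the two ends of the path. Going from `COC(OC)C1=CCC1=O` to `C=CC(=C=O)C(OC)OC`, we find a -5.9 kcal/mol reaction energy in electronic energy between the separate, relaxed molecules of the two sides at B3LYP-D3(BJ)/def2-SVP in the gas phase. The first single point brings a -4.7 kcal/mol reaction energy in electronic energy between the separate, relaxed molecules of the two sides at B3LYP/def2-SVP//B3LYP-D3(BJ)/def2-SVP in the gas phase. The second brings a -3.2 kcal/mol reaction energy in electronic energy between the separate, relaxed molecules of the two sides at ωB97M-V/def2-TZVP//B3LYP-D3(BJ)/def2-SVP in the gas phase.

Back to the saddle point, and to the distance of each single point from the level of the geometry, in the same order. Set against B3LYP-D3(BJ)/def2-SVP, B3LYP/def2-SVP//B3LYP-D3(BJ)/def2-SVP moves the barrier, counted from the reactant at its lowest located minimum, by 0.9 kcal/mol, which counts as about the same, both in electronic energy in the gas phase. Then, for the second single point, set against B3LYP-D3(BJ)/def2-SVP, ωB97M-V/def2-TZVP//B3LYP-D3(BJ)/def2-SVP raises the barrier, counted from the reactant at its lowest located minimum, by 2.5 kcal/mol, both in electronic energy in the gas phase.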